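We start with what sits beside the reacting atoms in `O=C1CC[N+:1](=[CH2:3])[N-:9]1.c1cc([C:2]#[CH:5])co1>>O=C1CC[N:1]2[CH2:3][CH:5]=[C:2](c3ccoc3)[N:9]12`. C3 is a bare methylene end, doubly bonded to N1, and N1 carries the positive charge. N9 carries the negative charge and stands next to the carbonyl group of a five-membered ring. On the alkyne, C5 carries a hydrogen and C2 carries the furan ring. Two bonds form, C3-C5 and N9-C2, C3-N1 drops to a single bond, and C2-C5 drops to a double bond. The product holds two five-membered rings that share the nitrogen-nitrogen bond.

The step drawn here, read from left to right, is a 1,3-dipolar cycloaddition of an azomethine imine to an alkyne.

What would we say from these structures alone? The forecaster reasoned that the carbonyl group delocalises the negative charge on N9, and that the dipole should be somewhat less reactive for it. The furan ring was thought to push some density toward C5 and to help C3-C5 form. The forecaster expected a step that releases energy because a pi bond of the triple bond was weak against the sigma bonds gained. It also reasoned that the dipole would lose its charge separation. The furan ring should then stabilise the product through conjugation with the new double bond.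

Before any energy goes on the board, the level is ωB97M-V/def2-TZVP//B3LYP-D3(BJ)/def2-SVP in the gas phase, the energies are given in electronic energy and a barrier is counted from the separated molecules, unless something else is named. How high is the saddle point? The calculation finds a barrier of 9.8 kcal/mol at ωB97M-V/def2-TZVP//B3LYP-D3(BJ)/def2-SVP in the gas phase, in electronic energy, above the separated molecules. The blind forecast of 17.0 kcal/mol for the barrier in electronic energy above the separated molecules at ωB97M-V/def2-TZVP//B3LYP-D3(BJ)/def2-SVP in the gas phase came out 7.2 kcal/mol too high.

From where do we count that climb? The two partners also meet in a complex at the reactant end of the path, and that gives us a second zero. The same saddle point now carries a barrier of 18.1 kcal/mol at ωB97M-V/def2-TZVP//B3LYP-D3(BJ)/def2-SVP in the gas phase, in electronic energy, above the complex of the two partners. How far apart do the two zeros lie at the level of the geometries? Counted from the complex of the two partners the barrier in electronic energy at B3LYP-D3(BJ)/def2-SVP in the gas phase is 9.8 kcal/mol higher than counted from the separated molecules. The depth of the complex is no sharp number here: in a double-zeta basis close partners borrow each other's basis functions, and that lowers both the complex and the transition state by a few kcal/mol against the separated molecules.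

Next we keep every geometry in place and change the method. On the geometries optimised at B3LYP-D3(BJ)/def2-SVP, the saddle point's and those of the minima on both sides, the barrier in electronic energy above the separated molecules in the gas phase comes to 3.8 kcal/mol at B3LYP-D3(BJ)/def2-SVP, 6.9 kcal/mol at M06-2X/6-31G(d), 10.8 kcal/mol at M06-2X/def2-TZVP, 3.0 kcal/mol at PBE0-D3(BJ)/def2-SVP and 9.8 kcal/mol at ωB97M-V/def2-TZVP. We read the shifts one at a time, each against the level of the geometries. From B3LYP-D3(BJ)/def2-SVP to M06-2X/6-31G(d)//B3LYP-D3(BJ)/def2-SVP the barrier, counted from the separated molecules, rises by 3.1 kcal/mol; both barriers are in electronic energy in the gas phase. Staying with that functional, from B3LYP-D3(BJ)/def2-SVP to M06-2X/def2-TZVP//B3LYP-D3(BJ)/def2-SVP the barrier, counted from the separated molecules, rises by 7.0 kcal/mol; both barriers are in electronic energy in the gas phase. Last on the board, from B3LYP-D3(BJ)/def2-SVP to PBE0-D3(BJ)/def2-SVP//B3LYP-D3(BJ)/def2-SVP the barrier, counted from the separated molecules, moves by 0.8 kcal/mol: the two values count as about the same; both barriers are in electronic energy in the gas phase.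

We end on where the step leads. The step has a reaction energy of -59.1 kcal/mol at ωB97M-V/def2-TZVP//B3LYP-D3(BJ)/def2-SVP in the gas phase, in electronic energy, between the separate, relaxed molecules of the two sides. The blind forecast of -50.0 kcal/mol for the reaction energy in electronic energy between the separate, relaxed molecules of the two sides at ωB97M-V/def2-TZVP//B3LYP-D3(BJ)/def2-SVP in the gas phase came out 9.1 kcal/mol too high. The path has a reaction energy of -49.4 kcal/mol at ωB97M-V/def2-TZVP//B3LYP-D3(BJ)/def2-SVP in the gas phase, in electronic energy, between the minima at the two ends of the path. We also have a reaction energy of -50.1 kcal/mol at B3LYP-D3(BJ)/def2-SVP in the gas phase, in electronic energy, between the minima at the two ends of the path.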